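Notes to self on this pair: `O=[c:6]1[o:8][n:3][c:5](-[c:9]2ccc(-c3ncco3)nc2)[o:1]1>>O=[C:6]=[O:8].c1coc(-c2cc[c:9]([N:3]=[C:5]=[O:1])cn2)n1` and `CCC(=O)c1cc[c:9](-[c:5]2[n:3][o:8][c:6](=O)[o:1]2)cn1>>CCC(=O)c1cc[c:9]([N:3]=[C:5]=[O:1])cn1.O=[C:6]=[O:8]`.

Taken from left to right as drawn, each of the two reactions is a loss of carbon dioxide from a dioxazolone to an isocyanate (the Lossen type).

Same in both, the oxazol-2-yl member and the propanoyl member: a pyridine ring whose carbon C9 carries a five-membered dioxazolone ring through C5. Ring atoms in sequence: C5, N3, O8, C6, O1, with O1 bonded to C5 again. C5 and N3 share a double bond, and C6 carries a carbonyl oxygen outside the ring. The left-hand side of each reaction is this one molecule. The right-hand side is two molecules: carbon dioxide, made of C6, O8 and the carbonyl oxygen, and a pyridyl isocyanate, with the chain C9, N3, C5, O1.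

Bond changes, the same for both members: C9-N3 forms, and this bond is new on the right. C9-C5, N3-O8 and C6-O1 break, which opens the five-membered ring. C5-O1 rises to a double bond, and so does O8-C6.

Now the one changed group: an oxazol-2-yl ring in the oxazol-2-yl member, a propanoyl group in the propanoyl member. On both sides of each reaction it stands on the pyridine carbon across the ring from C9, the carbon bonded to the ring nitrogen. That carbon is three bonds from C9, which puts the group further off from the atoms whose bonds change.

The same structures, those optimised at B3LYP-D3(BJ)/def2-SVP, are used at both levels; the reaction energies compared are electronic ones, for the gas phase; one definition serves both members: right-hand side less left-hand side, taken between the separate, relaxed molecules of the two sides; lower means further towards the negative; at 1.0 kcal/mol or less apart, two reaction energies are too close to call.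

The oxazol-2-yl member has a reaction energy of -45.5 kcal/mol at B3LYP/def2-SVP, the propanoyl member one of -46.5 kcal/mol; the two differ by 1.0 kcal/mol: too close to call.

At B3LYP-D3(BJ)/def2-SVP the reaction energy of the oxazol-2-yl member is -42.0 kcal/mol and that of the propanoyl member -43.1 kcal/mol: the propanoyl member is lower in reaction energy by 1.1 kcal/mol.

The propanoyl member's reaction energy less the oxazol-2-yl member's equals the energy of an exchange on paper, in which the propanoyl member's reaction runs forwards and the oxazol-2-yl member's backwards.

Between B3LYP/def2-SVP and B3LYP-D3(BJ)/def2-SVP the shifts in reaction energy are +3.5 kcal/mol for the oxazol-2-yl member, +3.4 kcal/mol for the propanoyl member; the difference between the two changes by 0.1 kcal/mol, from -1.0 kcal/mol to -1.1 kcal/mol.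

The count for this class covers 269 pairs built from 190 reactions: signs aside, the median is 3.5 kcal/mol for a reaction energy's shift and 0.1 kcal/mol for a difference's change, and 0.3 kcal/mol bounds the change in eight pairs out of ten; for the 106 pairs that can be ranked at B3LYP/def2-SVP, the ranking at B3LYP-D3(BJ)/def2-SVP is the same in 96, reversed in none and too close to call in 10; the pairs counted for the class include this pair.

Looking ahead to the next pair of this class, take the difference at B3LYP-D3(BJ)/def2-SVP to be its value at B3LYP/def2-SVP: within 0.3 kcal/mol of that value eight times out of ten; of the 106 ranked pairs the ranking survives in 96; for a single reaction energy the median shift is 3.5 kcal/mol: at least twice a difference's 0.1 kcal/mol; whether either level is right in itself, these counts do not say.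

Carried over unchanged, this pair's difference would be off by 0.1 kcal/mol, within the 0.3 kcal/mol allowed; at B3LYP/def2-SVP no lower member can be named, while at B3LYP-D3(BJ)/def2-SVP the propanoyl member lies lower.

How often such an estimate holds was counted on some computed cases of the class; for further cases it may hold less often.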